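In `CCC/[C:1](C)=[S+:5]/[O-:7].C[C:4]#[C:6]C(F)(F)F>>CCC[C@:1]1(C)[S:5][O:7][C:6](C(F)(F)F)=[C:4]1C`, C1 carries a methyl group and a propyl chain and is double-bonded to S5, which bears O7, while on the alkyne C6 carries the trifluoromethyl group and C4 a methyl group. The step drawn here, read from left to right, is a 1,3-dipolar cycloaddition of a sulfine (a thiocarbonyl oxide) to an alkyne. Partner A is `CCC/[C:1](C)=[S+:5]/[O-:7]`, which bears C1, S5 and O7, and partner B is `C[C:4]#[C:6]C(F)(F)F`, which bears C4 and C6.

Which bonds change? Two bonds form, C1-C4 and O7-C6, and they close a five-membered ring of C1, S5, O7, C6 and C4. C1-S5 drops to a single bond, and C4-C6 ends as the double bond of that ring.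

What might the structures lead one to expect? The forecaster reasoned that the trifluoromethyl group on C6 made C4 the site a nucleophile would prefer. It reasoned that C1 was the more electron-rich end of the dipole, which is probably mistaken, as in a sulfine that end is usually the oxygen. On the forecaster's premise, C1-C4 should develop first and should be the shorter of the two new bonds at the transition state. The forecaster expected O7-C6 to lag because the trifluoromethyl group would shield C6. The forecaster judged sulfines to be modest dipoles and alkynes to be reluctant partners, and it expected the trifluoromethyl group to offset part of the resulting barrier.

How long are the two new contacts at the saddle point? The optimised structure has C1-C4 at 2.34 Å and O7-C6 at 2.03 Å at the transition state. The guess that C1-C4 would be the shorter of the two did not hold. On the carbon-carbon contact, the forecast of 2.20 Å for C1-C4 is 0.14 Å shorter than the calculated value and counts as a hit. The forecast of 2.35 Å for O7-C6 is 0.32 Å longer than the calculated value.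

The next question needs a measure of bonding: bond orders are Wiberg bond orders in the IAO basis and charges are IAO charges, at B3LYP-D3(BJ)/def2-SVP. How far has each new bond come at the saddle point? The bond order of C1-C4 at the transition state, 0.30, and that of O7-C6, 0.34, are about the same. C1-C4 stands at 31% of its change in bond order at the transition state, and O7-C6 stands at 32% of its change in bond order. Of the bonds already present, the structure shows a C1-S5 bond order of 1.31, a C4-C6 bond order of 2.39 and an S5-O7 bond order of 1.13. On the sequence of the two new bonds, the blind forecast that C1-C4 would be further along than O7-C6 at the transition state stays open: the calculation does not settle it. The saddle point is early, and the path runs in one stage.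

Which partner gives up electrons? Partner A has given up 0.04 e of charge at the transition state, and partner B has taken up 0.04 e of charge at the transition state.

How high is the barrier? Barriers are counted from the complex of the two partners; unless something else is named they are given in electronic energy, in the gas phase, at ωB97M-V/def2-TZVP//B3LYP-D3(BJ)/def2-SVP. The calculation puts the step at a 28.1 kcal/mol barrier in electronic energy above the complex of the two partners at ωB97M-V/def2-TZVP//B3LYP-D3(BJ)/def2-SVP in the gas phase. The blind forecast of 22.0 kcal/mol for the barrier in electronic energy above the complex of the two partners at ωB97M-V/def2-TZVP//B3LYP-D3(BJ)/def2-SVP in the gas phase lies 6.1 kcal/mol under the calculated value.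

What does it cost to bend each partner into shape, and what comes back from their attraction? The 14.4 kcal/mol of electronic energy to distort partner A, the 13.4 kcal/mol of electronic energy to distort partner B and the electronic interaction energy of -13.0 kcal/mol between them add up to the barrier of 14.8 kcal/mol in electronic energy above the separated molecules at B3LYP-D3(BJ)/def2-SVP in the gas phase.

Where does the step end? The path closes with a reaction energy in electronic energy between the minima at the two ends of the path at ωB97M-V/def2-TZVP//B3LYP-D3(BJ)/def2-SVP in the gas phase that comes to -41.6 kcal/mol.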